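`COC[C:4]#[N+:3][CH-:6]/[C:2](C)=[N:8]/C`

The bond to be made is C4-N8, the bonds to be rewritten are C6-C2, C4-N3 and C2-N8, and you can read all four off this reaction: `COC[C:4]#[N+:3][CH-:6]/[C:2](C)=[N:8]/C>>COC[c:4]1[n:8](C)[c:2](C)[cH:6][n:3]1`. The step drawn here, read from left to right, is a ring closure of a C-imidoyl nitrile ylide to an imidazole.

What do you have on the left? An open chain, with no ring anywhere. Start at C4: it carries a methoxymethyl group and is triple-bonded to N3, which bears the formal plus charge. N3 is joined to C6, a carbon with one hydrogen and the formal minus charge. C6 is joined to C2, which carries a methyl group and is double-bonded to N8, and N8 carries a methyl group of its own. Which atoms have to meet? C4 and N8, the two ends of the run C4, N3, C6, C2, N8. The new bond C4-N8 closes that run into a ring.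

How many bonds form and how many break? One forms, C4-N8, and none breaks. The other three change order. Draw the product in one Kekulé form and you can see how: C4-N3 goes from a triple to a double bond, C6-C2 rises to a double bond, and C2-N8 drops to a single bond.

What is new on the right? The product is a neutral five-membered ring with two nitrogens. C4 now stands between N3 and N8 and keeps its methoxymethyl group, N8 is a ring nitrogen with its methyl group, and N3 bears no substituent.

Geometries from B3LYP-D3(BJ)/def2-SVP; on them electronic energies in the gas phase, barriers from the reactant at its lowest located minimum. -0.1 kcal/mol: by so much this step's barrier moves from B3LYP-D3(BJ)/def2-SVP, 2.4 kcal/mol, to B3LYP-D3(BJ)/def2-TZVP, 2.3 kcal/mol. That move has a median of +0.4 kcal/mol in its class (40 steps computed alike) and runs from -0.1 kcal/mol to +0.7 kcal/mol in eight of ten: this step lies at the lower edge of that span. A small median move, +0.4 kcal/mol: what counts on a next step of this class computed alike is the allowance, 0.5 kcal/mol around the barrier at B3LYP-D3(BJ)/def2-SVP with the median added: it held in eight of ten or more of these steps. For this step too the sum came within the allowance: 2.8 kcal/mol, 0.5 kcal/mol from its barrier at B3LYP-D3(BJ)/def2-TZVP; without the median added the miss is 0.1 kcal/mol; this step is itself among the 40 steps counted.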